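Question: which bonds are gone and which are new in the step `CO[C@:7]12[CH:2]=[CH:5][C@H:3]([C:11](=O)[O:6]1)[CH:9]=[C:4]2SC>>CO[c:7]1[cH:2][cH:5][cH:3][cH:9][c:4]1SC.O=[C:11]=[O:6]`? C7 carries a methoxy group and the lactone oxygen O6. C3, the other carbon that loses a bond, carries a hydrogen and the lactone carbonyl carbon C11, and the methylthio group stands on C4, next to C7. As drawn, from left to right, this step is a retro-Diels-Alder loss of carbon dioxide from the bicyclic adduct of a 2-pyrone and an alkyne. The reactant `CO[C@@:7]12[CH:2]=[CH:5][C@@H:3]([CH:9]=[C:4]1SC)[C:11](=O)[O:6]2` has C7 and C3 as its bridgeheads, joined by three bridges of two atoms each: C2 and C5, C4 and C9, O6 and C11. Each pair of bridges closes a six-membered ring. The product side holds two separate molecules. The first, `CO[c:7]1[cH:2][cH:5][cH:3][cH:9][c:4]1SC`, is a benzene ring made of the six carbons C7, C2, C5, C3, C9 and C4, with the methoxy group on C7 and the methylthio group on the neighbouring C4. The second, `O=[C:11]=[O:6]`, is carbon dioxide, made of C11, O6 and the carbonyl oxygen. Two bonds break: C3-C11 and C7-O6. No bond joins a pair of atoms that stood apart in the reactant. O6-C11 rises to a double bond. C3-C5, C3-C9, C2-C7 and C7-C4, each single in the reactant, gain double-bond character. The reactant draws its ring double bonds at C5-C2 and C9-C4, and the product draws all six ring bonds alike. Throughout this class one molecule becomes two; a reaction energy here is the product side's energy less the reactant side's, taken between the separate, relaxed molecules of the two sides; the level is B3LYP-D3(BJ)/def2-SVP in the gas phase, for geometries and harmonic frequencies too. This step has an electronic reaction energy of -44.2 kcal/mol; with zero-point energy it stands at -45.7 kcal/mol: a correction of -1.5 kcal/mol. The correction is a change in zero-point energy, the energy that every vibration keeps even at absolute zero: one molecule ends as two, so some vibrations have turned into free motion, and the product side holds less zero-point energy. Class aside, over 8,144 computed steps in which one molecule becomes two, none larger than 24 non-hydrogen atoms, around a median of -3.8 kcal/mol, four in five of the corrections lie from -5.0 kcal/mol to -2.4 kcal/mol; a step of an unknown class can go by this: take 3.8 kcal/mol off its electronic reaction energy, give or take 1.4 kcal/mol. The 367 steps counted for this class have their median correction at -2.1 kcal/mol, and four in five of the corrections lie between -2.4 kcal/mol and -1.6 kcal/mol; this step's own correction lies over that range. The reaction energy with zero-point energy of a further step of this class is estimated by its electronic reaction energy less 2.1 kcal/mol, the margin being 0.5 kcal/mol (how far that range reaches from its median); neither margin says how accurate a reaction energy is at this level: each measures the spread of the correction. On this step, by the count of molecules alone, -44.2 kcal/mol less 3.8 kcal/mol gives -48.0 kcal/mol, 2.3 kcal/mol from the computed -45.7 kcal/mol: outside the count's margin of 1.4 kcal/mol. The class's rule yields -44.2 kcal/mol less 2.1 kcal/mol, that is -46.3 kcal/mol, and leaves 0.6 kcal/mol to the computed -45.7 kcal/mol: outside the class's margin of 0.5 kcal/mol; here the class's rule comes nearer.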